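`Br[C:8]([CH:6]=[CH2:5])=[CH2:4].C[CH:9]=[O:2]`

Two new bonds have to be made: C4-C9 forms between a methylene end of the diene and the carbonyl carbon of the aldehyde, and C5-O2 forms between the other methylene end and the carbonyl oxygen. No bond breaks outright. In the same step C4-C8 drops to a single bond, C6-C5 drops to a single bond, C9-O2 drops to a single bond, and C8-C6 rises to a double bond.

The diene `Br[C:8]([CH:6]=[CH2:5])=[CH2:4]` is an open-chain bromobutadiene with four carbons in a row: C4, C8, C6 and C5. C4 and C5 are its two methylene ends, each with two hydrogens and no substituent. C8 is an inner carbon and bears the bromine; C6 is the other inner carbon and bears one hydrogen. The bromine therefore stands on the carbon next to C4, and C6 lies between its carbon and C5. The aldehyde `C[CH:9]=[O:2]` is acetaldehyde. Its carbonyl carbon C9 carries a methyl group and a hydrogen, and O2 carries no substituent.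

The product `C[C@H:9]1[CH2:4][C:8](Br)=[CH:6][CH2:5][O:2]1` has a ring of six atoms, one oxygen and five carbons, read round as O2, C5, C6, C8, C4, C9 and back to O2. The bromine stays on C8, which is now one carbon of the ring's single carbon-carbon double bond; C6, the other carbon of that double bond, keeps its hydrogen. C4 and C5 are methylene groups of the ring, C5 attached to the ring oxygen and C4 attached to C9. The methyl group stays on C9, which is the ring's one stereocentre, bonded to O2, C4, the methyl group and a hydrogen.

For this reaction's class there is a card, counted over 30 reactions that we computed ourselves; as drawn, each is a hetero-Diels-Alder reaction of a diene with a heterodienophile, and each has a path that joins its two ends; all of them are computed here along the path that takes the endo approach, and pair a 2-substituted open-chain diene with an aliphatic aldehyde. A barrier counts from the separated molecules; all energies are electronic, at ωB97M-V/def2-TZVP//B3LYP-D3(BJ)/def2-SVP in the gas phase. The card's barriers have a median of 27.0 kcal/mol; eight of ten lie between 19.1 kcal/mol and 29.4 kcal/mol. The card's test on itself: each member is left out in turn and given the median of the others; the mean absolute error is 2.6 kcal/mol, and 60% of the estimates lie within two kcal/mol. Left out in its turn, this reaction is given 27.0 kcal/mol. The barrier from the calculation itself is 25.5 kcal/mol. That lies inside the span of the card's middle eight tenths. At 1.5 kcal/mol too high, the estimate's miss is smaller than the card's mean error of 2.6 kcal/mol. At the saddle point, for C4-C9 the card's middle eight tenths run from 2.03 Å to 2.10 Å, the card's estimate is 2.06 Å, the calculated length 2.05 Å; for C5-O2 the card's middle eight tenths run from 1.95 Å to 2.04 Å, the card's estimate is 2.00 Å, the calculated length 2.02 Å. Judged by how far the bond changes have come, the transition state is central.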